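Which bonds change in `Fc1ccccc1/[N:8]=[CH:6]/[O:2][c:3]1ccccc1>>Fc1ccccc1[N:8]([CH:6]=[O:2])[c:3]1ccccc1`, and what does each reacting atom carry on either side?

C3-N8 has to be made and C3-O2 has to be broken. The step drawn here, read from left to right, is a Chapman rearrangement.

Take the left-hand molecule atom by atom. It is an open chain that carries two six-membered carbon rings, one at each end. N8 bears a fluorophenyl ring through a single bond and is joined to C6 by a double bond. The fluorine stands on the ring carbon next to the one that carries N8. C6 carries one hydrogen and is joined by a single bond to O2. O2 is the link to C3, and C3 is a ring carbon of an unsubstituted phenyl ring. The reacting atoms run in a chain, C3, O2, C6, N8, and the two ends of that chain are the pair that has to become bonded.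

Two further bonds change their order in the same step. O2-C6 rises to a double bond, and C6-N8 drops to a single bond. The fluorinated ring is a bystander as drawn: none of its bonds stands among those that change, and the same goes for the carbon-hydrogen bond at C6.

New in the right-hand molecule are a nitrogen with three carbon neighbours and a carbonyl group. N8 now bears the phenyl ring through C3, the fluorinated ring and C6, while C6 is a formyl carbon with O2 as its doubly bonded oxygen.

The geometries come from B3LYP-D3(BJ)/def2-SVP; the barriers, electronic energies in the gas phase, count from the reactant at its lowest located minimum. 47.7 kcal/mol at M06-2X/def2-TZVP, 44.5 kcal/mol at ωB97M-V/def2-TZVP: this step's barrier moves by -3.2 kcal/mol between the two. The class's own record, 117 steps computed alike: a median move of -3.1 kcal/mol, eight of ten from -3.9 kcal/mol to -2.7 kcal/mol: this step lies inside that span. Add the class's median to a barrier at M06-2X/def2-TZVP: in eight of ten or more of these steps the sum lay within 0.8 kcal/mol of the barrier at ωB97M-V/def2-TZVP; on a next step of the class allow for as much. On this step itself 47.7 kcal/mol with the median added gives 44.6 kcal/mol, 0.1 kcal/mol from the 44.5 kcal/mol at ωB97M-V/def2-TZVP: within that allowance; with nothing added the two barriers lie 3.2 kcal/mol apart; this step is one of the 117 steps counted.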